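The reactant `CC(C)[C:7]12N[N:8]1[C:2](C)=[CH:1]2` is a bicycle. A three-membered ring made of C7, N8 and a second nitrogen that carries a hydrogen shares the C7-N8 edge with a four-membered ring made of C7, N8, C2 and C1. C7 bears an isopropyl group, C2 bears a methyl group, and C1 carries a single hydrogen. C2 and C1 are drawn with a double bond between them.

The product `CC(C)[c:7]1[nH][n:8][c:2](C)[cH:1]1` is a single five-membered ring that holds the same five ring atoms, with the isopropyl and methyl groups still on C7 and C2 and the hydrogen still on the nitrogen next to C7.

Which bond has to go to turn one into the other? The shared edge. C7-N8 breaks, and the two small rings open into one. No new bond is needed between atoms that were apart. The reacting atoms C7 and N8 form a ring of three atoms with the bridging nitrogen at the transition state.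

That leaves several things open. How long is C7-N8 at different places on the way? Where on the path does the transition state lie? Do the bond changes come in one go or in separate stages? How high is the barrier?

Two conventions are needed to follow the path. For the bonds, by bond order is meant the Wiberg bond order in the IAO basis. For the energies, what follows is electronic energy at B3LYP-D3(BJ)/def2-SVP in the gas phase wherever nothing else is named, with each barrier counted from the minimum at the reactant end of the path.

The thing to look at near the reactant end is the shared edge of the two rings. In the calculation, at 7% of the stretch of the path in which the bonds change the electronic energy at B3LYP-D3(BJ)/def2-SVP in the gas phase is 7.8 kcal/mol above the minimum at the reactant end of the path, with C7-N8 at 1.57 Å (bond order 0.88).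

The next place to look is the middle of the stretch, again at the same edge and at the energy that goes with it. There, at 52% of that stretch the energy is 20.2 kcal/mol, with C7-N8 at 1.79 Å (bond order 0.68).

How far along does the bond count as midway between intact and gone? By the computed bond orders, C7-N8 is half changed at 68% of the stretch of the path in which the bonds change.

Where is the top of the path? The calculation finds that the transition state lies at 76% of that stretch. Judged by how far the bond changes have come, the transition state is late.

Is there any division of the path into separate episodes, given that the ring bonds C7-C1, C2-C1 and C2-N8 also take part? Along the path the bonds change in one stage.

How high is the top? The path itself has a 23.5 kcal/mol barrier in electronic energy above the minimum at the reactant end of the path at B3LYP-D3(BJ)/def2-SVP in the gas phase. A single-point energy on the same geometries yields a 25.0 kcal/mol barrier in electronic energy above the minimum at the reactant end of the path at ωB97M-V/def2-TZVP//B3LYP-D3(BJ)/def2-SVP in the gas phase.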